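`COc1ccc(-c2ccc(C[O:4][C@H:5]3[CH2:1][CH2:2][CH2:3][C@@H:8]([N:6]=C=S)[CH2:7]3)cc2)cc1F`

Begin with what stays the same on both sides of the step: every bond, the biaryl tail with its methoxy and fluoro groups, and the isothiocyanate on N6. Here is the molecule: `COc1ccc(-c2ccc(C[O:4][C@H:5]3[CH2:1][CH2:2][CH2:3][C@@H:8]([N:6]=C=S)[CH2:7]3)cc2)cc1F`. Now read the moving part off it: the ring atoms C5, C1, C2, C3, C8 and C7, with C7 sitting between the carbon holding O4 and the carbon holding N6. The motion is a cyclohexane ring passing out of its chair. Which forms does this step link? The two minima are a chair and a twist-boat. Behind both geometries and energies stands OrbMol v2 (a neural network potential). And in the starting form, where do the groups point? In the chair, O4 on C5 is equatorial and N6 on C8 is equatorial.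

A forecaster looked at this drawing and took the starting form as a clean, comfortable reference, with neither group crowded. The path, the forecaster reasoned, ought to resemble the inversion of bare cyclohexane, where torsional strain built as a stretch of ring atoms was forced towards eclipsing at a half-chair-like transition state. The substituents seemed likely to change that only a little: O4 and N6 were slim at the point of attachment, the isothiocyanate was linear, and the benzyl-biaryl tail on O4 reached well away from the ring and mostly followed along. Both groups appeared able to stay sideways-pointing in the end form, free of flagpole trouble, though C7 between them might cost a little. The forecaster also weighed a small penalty from bond dipoles at C5 and C8 drawing together in twisted shapes, partly offset by weak attraction between the tail and the isothiocyanate. The conclusion was a barrier near that of the parent ring, perhaps a little above it, with the end point a moderate climb above the chair.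

Turn now to the calculation. The potential aims to copy ωB97M-V/def2-TZVPD. How should you read the energies? Energies are gas-phase electronic energy, counted from the starting minimum. The ring crosses a saddle point 10.7 kcal/mol above the start. The path was traced from one initial conformer. The guess for the barrier, 10.8 kcal/mol, ended up 0.1 kcal/mol too high. And what of the end point? The second minimum sits 5.6 kcal/mol above the first. The guess of 6.0 kcal/mol for end minus start turned out 0.4 kcal/mol too high. The energy ledger closes with 5.1 kcal/mol for the reverse step. What does the ring's shape do along the way? The total pucker of the ring reads 0.61 Å at the saddle, against 0.57 Å in the chair and 0.78 Å in the twist-boat. One limit remains. Other ways out of this chair, and the other chair, were not computed.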